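Which bonds are made and broken in `COC(OC)[C@@:8]1(C)[C:4](=O)[CH:1]=[C:2]1C>>COC(OC)/[C:8](C)=[C:2](/C)[CH:1]=[C:4]=O`? C4-C8 breaks, and the four-membered ring of the left-hand structure opens. No new pair of atoms becomes bonded. C2-C8 rises to a double bond, C4-C1 rises to a double bond, and C1-C2 drops to a single bond. C8 carries a methyl group and a dimethoxymethyl group, C2 a methyl group and C1 one hydrogen. C4 keeps its oxygen and stands on the right with double bonds to both C1 and that oxygen. The step drawn here, read from left to right, is an electrocyclic ring opening of a cyclobutenone to a vinylketene.

Where do the structures of this step come from? The saddle point and the minima on both sides were optimised at B3LYP-D3(BJ)/def2-SVP, and every other level in this text is a single point on those structures. That leaves three open questions. How high is the barrier at each level, how large is the reaction energy at each level, and how far does each barrier stand from the value at the level of the optimisation?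

Start with the height. Read every energy as electronic energy at B3LYP-D3(BJ)/def2-SVP in the gas phase unless the sentence names something else, and every barrier as measured from the reactant at its lowest located minimum. The level of the optimisation assigns the step a barrier of 29.7 kcal/mol above the reactant at its lowest located minimum, in electronic energy at B3LYP-D3(BJ)/def2-SVP in the gas phase.

What do the single points give? Five levels remain, taken in the order of their names. The opening one brings a barrier of 30.7 kcal/mol above the reactant at its lowest located minimum, in electronic energy at B3LYP/6-31G(d)//B3LYP-D3(BJ)/def2-SVP in the gas phase. The second assigns the step a barrier of 31.0 kcal/mol above the reactant at its lowest located minimum, in electronic energy at B3LYP/def2-SVP//B3LYP-D3(BJ)/def2-SVP in the gas phase. The third comes out with a barrier of 31.4 kcal/mol above the reactant at its lowest located minimum, in electronic energy at M06-2X/6-311+G(d,p)//B3LYP-D3(BJ)/def2-SVP in the gas phase. The fourth has a barrier of 32.6 kcal/mol above the reactant at its lowest located minimum, in electronic energy at PBE0-D3(BJ)/def2-SVP//B3LYP-D3(BJ)/def2-SVP in the gas phase. The fifth brings a barrier of 35.2 kcal/mol above the reactant at its lowest located minimum, in electronic energy at ωB97X-D/def2-SVP//B3LYP-D3(BJ)/def2-SVP in the gas phase.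

Now the two ends of the step, in the same order of levels. The level of the optimisation gives a 2.6 kcal/mol reaction energy between the reactant and the product, each at its lowest located minimum, in electronic energy at B3LYP-D3(BJ)/def2-SVP in the gas phase. The opening single point has a 4.7 kcal/mol reaction energy between the reactant and the product, each at its lowest located minimum, in electronic energy at B3LYP/6-31G(d)//B3LYP-D3(BJ)/def2-SVP in the gas phase. The second carries a 4.0 kcal/mol reaction energy between the reactant and the product, each at its lowest located minimum, in electronic energy at B3LYP/def2-SVP//B3LYP-D3(BJ)/def2-SVP in the gas phase. The third brings a 3.5 kcal/mol reaction energy between the reactant and the product, each at its lowest located minimum, in electronic energy at M06-2X/6-311+G(d,p)//B3LYP-D3(BJ)/def2-SVP in the gas phase. The fourth comes out with a 7.1 kcal/mol reaction energy between the reactant and the product, each at its lowest located minimum, in electronic energy at PBE0-D3(BJ)/def2-SVP//B3LYP-D3(BJ)/def2-SVP in the gas phase. The fifth has an 8.0 kcal/mol reaction energy between the reactant and the product, each at its lowest located minimum, in electronic energy at ωB97X-D/def2-SVP//B3LYP-D3(BJ)/def2-SVP in the gas phase.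

How far does each barrier stand from the value at the level of the optimisation? Beginning once more with the opening single point, with B3LYP-D3(BJ)/def2-SVP as the reference, B3LYP/6-31G(d)//B3LYP-D3(BJ)/def2-SVP moves the barrier, counted from the reactant at its lowest located minimum, by no more than 1.0 kcal/mol, which counts as about the same, in electronic energy in the gas phase. As for the dispersion term on its own, at B3LYP-D3(BJ)/def2-SVP, in electronic energy, the D3(BJ) dispersion term lowers the barrier, counted from the reactant at its lowest located minimum, by 1.3 kcal/mol. Next in line, with B3LYP-D3(BJ)/def2-SVP as the reference, M06-2X/6-311+G(d,p)//B3LYP-D3(BJ)/def2-SVP gives a barrier, counted from the reactant at its lowest located minimum, that is 1.7 kcal/mol higher, in electronic energy in the gas phase. Then comes the fourth level: with B3LYP-D3(BJ)/def2-SVP as the reference, PBE0-D3(BJ)/def2-SVP//B3LYP-D3(BJ)/def2-SVP gives a barrier, counted from the reactant at its lowest located minimum, that is 2.9 kcal/mol higher, in electronic energy in the gas phase. In the final place, with B3LYP-D3(BJ)/def2-SVP as the reference, ωB97X-D/def2-SVP//B3LYP-D3(BJ)/def2-SVP gives a barrier, counted from the reactant at its lowest located minimum, that is 5.5 kcal/mol higher, in electronic energy in the gas phase.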